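`C[N:5](C)Cc1ccccc1F.N#C[CH2:7][Br:1]`

Read from the drawing, the nucleophilic end of this pair is a tertiary nitrogen, N5, which carries two methyl groups and a benzyl group, and the benzyl ring bears a fluorine on the ring carbon next to the one that holds the benzylic carbon. The other partner is smaller: C7 is a methylene carbon that carries a cyano group and the bromine Br1. The step as drawn is `C[N:5](C)Cc1ccccc1F.N#C[CH2:7][Br:1]>>C[N+:5](C)(Cc1ccccc1F)[CH2:7]C#N.[Br-:1]`. One bond forms, N5-C7, and one breaks, C7-Br1. On the product side N5 bears four carbon substituents and a formal positive charge, C7 keeps its cyano group, and Br1 stands alone as bromide. The step drawn here, read from left to right, is a Menshutkin reaction (an amine with an alkyl halide).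

From the structures one would expect N5 to attack C7 from the back and to displace bromide. The forecaster reasoned that the fluorine would pull density inductively through the benzylic carbon and would weaken the donor character of N5. Even so, N5 was expected to remain a reasonably good nucleophile. The cyano group should accept density into its pi system and should stabilise the transition state. Bromide should be a good leaving group. The barrier was expected to be appreciably lower than for a plain alkyl bromide. For the balance of the step, the forecaster reasoned that the new nitrogen-carbon bond would be strong and that the broken carbon-bromine bond would be comparatively weak. The bromide anion should be well solvated in the polar continuum. The forecaster expected a downhill step.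

The next question is how high the climb to the saddle point comes out. What follows is electronic energy at ωB97M-V/def2-TZVP on geometries from B3LYP-D3(BJ)/ma-def2-SVP (with p functions on hydrogen) in a conductor-like polarizable continuum model of acetonitrile wherever nothing else is named, with each barrier counted from the separated molecules; the geometries were optimised in that medium too. The calculation arrives at a 10.9 kcal/mol barrier in electronic energy above the separated molecules at ωB97M-V/def2-TZVP//B3LYP-D3(BJ)/ma-def2-SVP (with p functions on hydrogen) in a conductor-like polarizable continuum model of acetonitrile. Concerning the height of that climb, the blind forecast of 18.0 kcal/mol for the barrier in electronic energy above the separated molecules at ωB97M-V/def2-TZVP//B3LYP-D3(BJ)/ma-def2-SVP (with p functions on hydrogen) in a conductor-like polarizable continuum model of acetonitrile lies 7.1 kcal/mol over the calculated value.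

The same saddle point can also be given a second count. That count yields a 15.8 kcal/mol barrier in electronic energy above the complex of the two partners at ωB97M-V/def2-TZVP//B3LYP-D3(BJ)/ma-def2-SVP (with p functions on hydrogen) in a conductor-like polarizable continuum model of acetonitrile. The distance between the two zeros can also be stated directly. Counted from the complex of the two partners the barrier in electronic energy at B3LYP-D3(BJ)/ma-def2-SVP (with p functions on hydrogen) in a conductor-like polarizable continuum model of acetonitrile is 6.1 kcal/mol higher than counted from the separated molecules. The depth of the complex is no sharp number here: in a double-zeta basis close partners borrow each other's basis functions, and that lowers both the complex and the transition state by a few kcal/mol against the separated molecules.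

The next variation concerns the method, with the structures held fixed. Set side by side, the barrier in electronic energy above the separated molecules in a conductor-like polarizable continuum model of acetonitrile, always with the saddle point and the minima on both sides as optimised at B3LYP-D3(BJ)/ma-def2-SVP (with p functions on hydrogen), comes to 2.6 kcal/mol at B3LYP-D3(BJ)/ma-def2-SVP (with p functions on hydrogen), 6.9 kcal/mol at PBE0-D3(BJ)/def2-TZVP, 11.1 kcal/mol at ωB97X-D/def2-TZVP and 10.9 kcal/mol at ωB97M-V/def2-TZVP.

The last variation concerns the medium, again on unchanged structures. Going from the gas phase to a conductor-like polarizable continuum model of dichloromethane at B3LYP-D3(BJ)/ma-def2-SVP (with p functions on hydrogen), both on the geometries optimised in a conductor-like polarizable continuum model of acetonitrile, in electronic energy, lowers the barrier, counted from the separated molecules, by 3.8 kcal/mol. Next, going from the gas phase to a conductor-like polarizable continuum model of acetonitrile at B3LYP-D3(BJ)/ma-def2-SVP (with p functions on hydrogen), both on the geometries optimised in a conductor-like polarizable continuum model of acetonitrile, in electronic energy, lowers the barrier, counted from the separated molecules, by 4.4 kcal/mol. Finally, going from the gas phase to a conductor-like polarizable continuum model of water at B3LYP-D3(BJ)/ma-def2-SVP (with p functions on hydrogen), both on the geometries optimised in a conductor-like polarizable continuum model of acetonitrile, in electronic energy, lowers the barrier, counted from the separated molecules, by 4.5 kcal/mol.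

The path ends in the cation `C[N+](C)(CC#N)Cc1ccccc1F` and the anion `[Br-]`. The path closes with a reaction energy of -22.4 kcal/mol in electronic energy between the minima at the two ends of the path at ωB97M-V/def2-TZVP//B3LYP-D3(BJ)/ma-def2-SVP (with p functions on hydrogen) in a conductor-like polarizable continuum model of acetonitrile. The geometry's own level shows a reaction energy of -23.3 kcal/mol in electronic energy between the minima at the two ends of the path at B3LYP-D3(BJ)/ma-def2-SVP (with p functions on hydrogen) in a conductor-like polarizable continuum model of acetonitrile. The two sides also show a reaction energy of -20.0 kcal/mol in electronic energy between the separate, relaxed molecules of the two sides at ωB97M-V/def2-TZVP//B3LYP-D3(BJ)/ma-def2-SVP (with p functions on hydrogen) in a conductor-like polarizable continuum model of acetonitrile. For the overall energy balance, the blind forecast of -10.0 kcal/mol for the reaction energy in electronic energy between the separate, relaxed molecules of the two sides at ωB97M-V/def2-TZVP//B3LYP-D3(BJ)/ma-def2-SVP (with p functions on hydrogen) in a conductor-like polarizable continuum model of acetonitrile lies 10.0 kcal/mol over the calculated value.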